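Both reactions start from one and the same partner, `CS(=O)(=O)C#N`, and both end in a five-membered ring of one carbon and four nitrogens. Drawn in full for the 3-chlorophenyl member, the reaction is `Clc1cccc([N:3]=[N+:1]=[N-:6])c1.CS(=O)(=O)[C:8]#[N:7]>>CS(=O)(=O)[c:8]1[n:3](-c2cccc(Cl)c2)[n:1][n:6][n:7]1`. The azide end N6 has to reach N7 of the cyano group, and N3 has to reach C8: N3-C8 forms and N6-N7 forms. That much is common ground.

What differs is the group on N3: `[N-:6]=[N+:1]=[N:3]c1cccc(Cl)c1` carries the 3-chlorophenyl group there, `C[N:3]=[N+:1]=[N-:6]` the methyl group. The varied group sits directly on an atom that gains a bond, at the opposite end of the azide chain from N6.

A careful reader wants three things settled before saying anything about this change. How high is the barrier in each member? Does the transition state differ at the bond next to the group, N3-C8, at the remote one, N6-N7, or at neither? And where does each reaction end?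

Take the barrier. An energy needs its terms fixed: unless something else is named, an energy here is an electronic energy at ωB97M-V/def2-TZVP on geometries from B3LYP-D3(BJ)/def2-SVP in the gas phase, and a barrier is counted from the separated molecules. On that footing, going from the methyl member to the 3-chlorophenyl member raises the barrier in electronic energy above the separated molecules at ωB97M-V/def2-TZVP//B3LYP-D3(BJ)/def2-SVP in the gas phase by 3.5 kcal/mol, from 14.1 kcal/mol to 17.6 kcal/mol.

That is one figure for the whole step, and the transition states are still to be inspected. What has to be known there is how far the forming bonds have come and what charge the reacting atoms carry, and both terms need defining: charges are IAO charges and bond orders are Wiberg bond orders in the IAO basis, at B3LYP-D3(BJ)/def2-SVP. For N3-C8 and N6-N7, and for the atoms N3, N6 and C8, the two members are about the same in the mean share of their change in bond order that the two forming bonds have made, the charge on N3, the charge on N6 and the charge on C8, all at the transition state.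

Where on the path does each saddle point lie? The transition state is early in both members.

How evenly do the bonds change? Here the calculation separates the members: the synchronicity at the transition state of the methyl member, 0.70, is smaller than that at the transition state of the 3-chlorophenyl member, 0.79.

One reacting atom remains, N7, the nitrogen of the cyano group that N6 has to reach. The 3-chlorophenyl member shows a charge of -0.27 e on N7 at the transition state of the 3-chlorophenyl member, and the methyl member shows a charge of -0.29 e on N7 at the transition state of the methyl member.

Then the end of the path, the ring itself. Where does each reaction arrive? The reaction energy in electronic energy between the separate, relaxed molecules of the two sides at ωB97M-V/def2-TZVP//B3LYP-D3(BJ)/def2-SVP in the gas phase for the methyl member, -43.4 kcal/mol, is lower than that for the 3-chlorophenyl member, -37.0 kcal/mol.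

A sceptic has one question left: how does the pair look at the level used for the geometries? The barrier in electronic energy above the separated molecules at B3LYP-D3(BJ)/def2-SVP in the gas phase for the 3-chlorophenyl member, 9.5 kcal/mol, is higher than that for the methyl member, 6.2 kcal/mol.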